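`NC(=O)[C:7](=[CH2:9])[CH2:6][CH2:5][C:4](C(N)=O)=[CH2:2]`

Primary amide groups sit on two of the reacting atoms, C7 and C4, in the reaction as drawn: `NC(=O)[C:7](=[CH2:9])[CH2:6][CH2:5][C:4](C(N)=O)=[CH2:2]>>NC(=O)[C:7]([CH2:9][CH2:2][C:4](C(N)=O)=[CH2:5])=[CH2:6]`. As drawn, from left to right, this step is a Cope rearrangement.

Read along its chain, the reactant is an open-chain diene with six carbons in a row: C9, C7, C6, C5, C4 and C2. The two ends, C9 and C2, are unsubstituted methylene carbons, each joined by a double bond to its neighbour, C9 to C7 and C2 to C4. C7 and C4 carry no hydrogen: each has its double bond, a bond to a chain methylene and a bond to the carbonyl carbon of its amide group. The nitrogen of each amide group bears two hydrogens, and no atom of either amide group is among the atoms whose bonds change. C6 and C5 are methylene groups that bear nothing but hydrogen, and the single bond between them is the sole connection between the two alkene units.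

Between the two methylene ends a new bond forms, C9-C2, and C6-C5 breaks. C7-C6 rises to a double bond, as does C5-C4; C9-C7 drops to a single bond, as does C4-C2. At the saddle point the six reacting atoms form a ring, in a chair shape. In the product, C9-C2 is the new inner link of the chain, and C6 and C5 are now the methylene ends of the double bonds. Each amide group stays on its carbon. The plain structure of the product, `C=C(CCC(=C)C(N)=O)C(N)=O`, is that of the reactant, `C=C(CCC(=C)C(N)=O)C(N)=O`, and the labels alone tell the two apart.

Both barriers are electronic energies in the gas phase, counted from the reactant at its lowest located minimum, on geometries from B3LYP-D3(BJ)/def2-SVP. +0.3 kcal/mol: by so much this step's barrier moves from B3LYP-D3(BJ)/def2-SVP, 28.3 kcal/mol, to B3LYP-D3(BJ)/def2-TZVP, 28.6 kcal/mol. Over 506 steps of the class, computed alike, that change has a median of -0.3 kcal/mol; its middle eight tenths run from -1.0 kcal/mol to +0.7 kcal/mol: this step lies inside that span. The class's median move, -0.3 kcal/mol, is small: what counts on a next step of this class computed alike is the allowance: the barrier at B3LYP-D3(BJ)/def2-SVP with the median added came within 1.0 kcal/mol of the barrier at B3LYP-D3(BJ)/def2-TZVP in eight of ten or more of these steps. On this step itself 28.3 kcal/mol with the median added gives 28.0 kcal/mol, 0.6 kcal/mol from the 28.6 kcal/mol at B3LYP-D3(BJ)/def2-TZVP: within that allowance.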